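`C[C@@H:3](C1CC1)[CH2:9][O:8][CH:7]=[O:5]>>C[C:3](C1CC1)=[CH2:9].[O:8]=[CH:7][OH:5]`

`C[C@@H:3](c1ccc([N+](=O)[O-])cc1)[CH2:9][O:8][CH:7]=[O:5]>>C[C:3](c1ccc([N+](=O)[O-])cc1)=[CH2:9].[O:8]=[CH:7][OH:5]`

The two reactions shown share their class: either one, taken from left to right as drawn, is an ester pyrolysis (syn elimination of an acid from a carboxylic or carbonic ester).

Same in both reactions: the reacting atoms and what happens to them. Left-hand side, one molecule: a formate ester in which C7 carries a hydrogen, a double bond to O5 and a single bond to O8. O8 is bonded to the methylene carbon C9, C9 is bonded to C3, and C3 carries H3, a methyl group and the varied group. Right-hand side, two molecules: an alkene and formic acid. The alkene contains C3 and C9, and formic acid contains C7, O8, O5 and H3.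

New on the right-hand side: the H3-O5 bond forms. Gone from the left-hand side: H3-C3 breaks, and C9-O8 breaks. C3-C9 rises to a double bond, O8-C7 rises to a double bond, and C7-O5 drops to a single bond.

Now the one changed group. The cyclopropyl member has a three-membered carbon ring bonded to C3 through one ring carbon. The 4-nitrophenyl member has a benzene ring bonded to C3 through one ring carbon, with the nitro group on the ring carbon opposite. In both members, the group sits directly on C3, an atom whose bonds change, in the ester on the left-hand side and in the alkene on the right-hand side. The nitro group of the 4-nitrophenyl member is further off, across the ring.

Which member has the lower, that is the more negative, reaction energy is said only for differences above 1.0 kcal/mol; the same structures, those optimised in the gas phase, are used in both media; for both members the reaction energy is taken between the separate, relaxed molecules of the two sides, right-hand side less left-hand side; what is compared throughout is the electronic reaction energy at B3LYP-D3(BJ)/def2-SVP.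

For the reaction energy in the gas phase the calculation returns 18.7 kcal/mol for the cyclopropyl member and 16.4 kcal/mol for the 4-nitrophenyl member: the 4-nitrophenyl member is lower in reaction energy by 2.3 kcal/mol.

The cyclopropyl member has a reaction energy of 15.8 kcal/mol in a conductor-like polarizable continuum model of acetonitrile, the 4-nitrophenyl member one of 13.9 kcal/mol; the difference comes to 1.9 kcal/mol, and the lower value belongs to the 4-nitrophenyl member.

On paper, the 4-nitrophenyl member's reaction forwards and the cyclopropyl member's backwards add up to an exchange, whose energy is the 4-nitrophenyl member's reaction energy less the cyclopropyl member's.

The step from the gas phase to the conductor-like model of acetonitrile changes the reaction energy of the cyclopropyl member by -2.9 kcal/mol and that of the 4-nitrophenyl member by -2.5 kcal/mol; with its sign, the difference is -2.3 kcal/mol before and -1.9 kcal/mol after the change, 0.4 kcal/mol apart.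

In this class, where 204 pairs of 220 reactions are counted, the median sizes are 2.9 kcal/mol for the shift of a reaction energy and 0.4 kcal/mol for the change of a difference; in eight pairs out of ten the change stays at 0.7 kcal/mol or less; ranking is possible in the gas phase for 128 pairs: in the conductor-like model of acetonitrile the ranking comes out the same in 115, opposite in none, too close to call in 13; the pairs counted for the class include this pair.

Looking ahead to the next pair of this class, the difference in the gas phase serves as the estimate in the conductor-like model of acetonitrile, to within 0.7 kcal/mol eight times out of ten; the lower member stays the lower in 115 of 128 pairs that can be ranked; for a single reaction energy the median shift is 2.9 kcal/mol: at least twice a difference's 0.4 kcal/mol; agreement between the two settings is counted; the accuracy of the continuum model is a separate matter.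

In this pair the difference changes by 0.4 kcal/mol, within the rule's 0.7 kcal/mol; and the 4-nitrophenyl member keeps the lower reaction energy from the gas phase to the conductor-like model of acetonitrile.

How often such an estimate holds was counted on some computed cases of the class; for further cases it may hold less often.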